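How far can the median of a class stand in for one of its members? We put that question to a small molecule on the board and go through it slowly.

The reactant is `C#[C:8][C:6]#[N:1]`. We read it from left to right: a terminal alkyne whose inner carbon, C8, carries a cyano group through C6, and C6 is triply bonded to N1. The product is `C#[C:8][N+:1]#[C-:6]`. Now C8 holds N1, the nitrogen bears a formal positive charge, and C6 sits at the end of the chain with a formal negative charge. So the cyano group has turned round. C8-N1 forms. C8-C6 breaks. The three reacting atoms C8, C6 and N1 close a ring of three atoms at the transition state, and the ethynyl part is drawn the same on both sides.

Before we look at what the calculation says for this molecule, we ask what its relatives can tell us. What makes them relatives, and how many of them do we count?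

The class is defined by the bonds that form, break and change their bond order (C8-N1 forms, C8-C6 breaks, and C6-N1 changes its bond order), by one reactant molecule and by the data set of Grambow, Pattanaik and Green, computed anew at B3LYP-D3(BJ)/def2-SVP; nothing else is shared by rule. The numbers of the class are counted over 49 of the reactions of this class from the data set of Grambow, Pattanaik and Green that we have computed anew, drawn by lot, each with a path of our own that joins its two ends.

To speak of energies we need a convention, and ours is this: what follows is electronic energy at ωB97M-V/def2-TZVP on geometries from B3LYP-D3(BJ)/def2-SVP in the gas phase wherever nothing else is named, with each barrier counted from the minimum at the reactant end of the path. With that settled, the middle of the class is a median barrier of the class of 58.4 kcal/mol in electronic energy above the minimum at the reactant end of the path. We also note a median reaction energy of the class of 20.3 kcal/mol in electronic energy. The median is our anchor; it is not this reaction's barrier.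

What does the card say for our molecule when our molecule is taken out of the count? Here the class card's estimate of 58.4 kcal/mol for the barrier in electronic energy above the minimum at the reactant end of the path at ωB97M-V/def2-TZVP//B3LYP-D3(BJ)/def2-SVP in the gas phase, made without this reaction, came out 4.3 kcal/mol too low. How good is such a card at this game over its own list? The test yields a mean absolute error of 6.3 kcal/mol for the card's own estimate of the barrier in electronic energy (the median of the other members), each member left out in turn.

Now the molecule itself. For the turn of the cyano group the calculation finds a barrier of 62.7 kcal/mol in electronic energy above the minimum at the reactant end of the path at ωB97M-V/def2-TZVP//B3LYP-D3(BJ)/def2-SVP in the gas phase. Between the two ends of the path stands a reaction energy of 24.2 kcal/mol in electronic energy between the minima at the two ends of the path at ωB97M-V/def2-TZVP//B3LYP-D3(BJ)/def2-SVP in the gas phase. As for the place of the summit on the path, the saddle point is early.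

The geometry of the three-atom ring remains. Where do the transition states of the class put the two bonds? For the new bond we have a median C8-N1 length of 1.85 Å at the transition states of the class, framed by a 10th-percentile C8-N1 length of 1.74 Å and a 90th-percentile C8-N1 length of 2.04 Å. For the bond that is given up we have a median C8-C6 length of 1.80 Å. How do these medians serve as estimates for our case? On the forming side, the class card's estimate of 1.85 Å for C8-N1 at the transition state, made without this reaction, came out 0.17 Å too long. On the breaking side, the class card's estimate of 1.80 Å for C8-C6 at the transition state, made without this reaction, came out 0.30 Å too long. The optimised saddle point of this reaction itself has 1.68 Å for C8-N1 and 1.50 Å for C8-C6 at the transition state.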